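Look at the groups on and next to the reacting atoms in this reaction: `C[C:7](=[O:6])[C:9](c1ccccn1)=[C:10]=[O:3].C[CH:4]=[O:2]>>C[C:7]1=[C:9](c2ccccn2)[C:10](=[O:3])[O:2][C@H:4](C)[O:6]1`. The step drawn here, read from left to right, is a [4+2] cycloaddition of an alpha-oxoketene with a carbonyl compound to a 1,3-dioxin-4-one.

What sits where in `C[C:7](=[O:6])[C:9](=[C:10]=[O:3])c1ccccn1`? C9 carries three things: a pyridine ring, joined through the carbon next to the ring nitrogen; the acetyl carbon C7; and C10, to which it is doubly bonded. C7 bears a methyl group and the double-bonded oxygen O6. C10 is the ketene carbon, and its other neighbour is the double-bonded oxygen O3.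

And the other molecule, `C[CH:4]=[O:2]`? It is acetaldehyde: C4 carries a methyl group and a hydrogen, and it is doubly bonded to O2.

Which atoms join? You link O6 to C4 and O2 to C10. Two bonds form, O6-C4 and C10-O2. What happens to the bonds already there? C4-O2 drops to a single bond. O6-C7 drops to a single bond, and C9-C10 drops to a single bond as well. C7-C9 rises to a double bond. The pyridine ring and both methyl groups take no part in the bond changes as drawn.

What is new in the product? The new ring has six members, O2 and O6 among them. C4 now bears both of those oxygens beside its methyl group and its hydrogen, and C10 bears O2 beside its carbonyl oxygen O3.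

Geometries from B3LYP-D3(BJ)/def2-SVP; on them electronic energies in the gas phase, barriers from the separated molecules. This step's barrier reads 8.7 kcal/mol at M06-2X/def2-TZVP and 7.4 kcal/mol at ωB97M-V/def2-TZVP, a move by -1.3 kcal/mol. Of its class 43 steps are computed alike: for them that move has a median of -1.6 kcal/mol, and eight of ten lie between -2.1 kcal/mol and -1.3 kcal/mol: this step lies at the upper edge of that span. In eight of ten or more of these steps the class's median, added to the barrier at M06-2X/def2-TZVP, gave the barrier at ωB97M-V/def2-TZVP to within 0.5 kcal/mol: on a next step of the class computed alike allow for that much. Tried on this step: 7.1 kcal/mol expected, 7.4 kcal/mol found at ωB97M-V/def2-TZVP: off by 0.3 kcal/mol, inside the allowance.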